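Which bonds have to be made and broken, and between which labelled atoms, in `CC[C:4]1=[C:5](C(F)(F)F)[O:7][C:1](=[O:8])[C:9]1=[O:2]>>CC[C:4]([C:5](C(F)(F)F)=[O:7])=[C:9]=[O:2].[C-:1]#[O+:8]`?

The step drawn here, read from left to right, is a loss of carbon monoxide from a furan-2,3-dione to an alpha-oxoketene.

The bonds that break are O7-C1 and C1-C9, and no bond forms between atoms that are unconnected in the reactant. Both broken bonds end at C1, so C1 departs from the ring with its oxygen O8 as the diatomic product.

The reactant `CC[C:4]1=[C:5](C(F)(F)F)[O:7][C:1](=[O:8])[C:9]1=[O:2]` is a five-membered ring of C4, C5, O7, C1 and C9. C4 and C5 are joined by the carbon-carbon double bond of the ring. C4 bears an ethyl group and C5 bears the trifluoromethyl group, and each of these substituents remains on its carbon through the step. O7 is the ring oxygen, bridging C5 and C1. C1 carries the exocyclic carbonyl oxygen O8, and O7, C1 and O8 are the ester unit of the ring. C9 carries the exocyclic carbonyl oxygen O2 and stands between C1 and C4, so the two carbonyl carbons C1 and C9 are neighbours.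

Around the remaining four ring atoms, C4-C5 drops to a single bond, C9-C4 rises to a double bond and O7-C5 rises to a double bond. C1-O8 is a double bond as drawn in the reactant and a triple bond as drawn in `[C-:1]#[O+:8]`, with a formal negative charge on C1 and a formal positive charge on O8. The product `CC[C:4](=[C:9]=[O:2])[C:5](=[O:7])C(F)(F)F` is an open chain. New in it are the ketene unit running from C4 through C9 to O2 and the ketone carbonyl at C5, whose oxygen is O7. C4 now bears the ethyl group, C9 and C5, while C5 bears the trifluoromethyl group, O7 and C4.

In this class one molecule passes through the saddle point; level, geometries and harmonic frequencies: B3LYP-D3(BJ)/def2-SVP; an ideal gas, 298.15 K, 1 atm; barriers count from the reactant at its lowest located minimum. Added here are the changes in zero-point energy and thermal enthalpy and the entropy term, which is minus the temperature times the change in entropy. This reaction's barrier: 28.4 kcal/mol in electronic energy, 25.4 kcal/mol in free energy; the correction is -3.0 kcal/mol. One molecule keeps its translation and nearly all its rotation: the entropy term alone comes to -1.0 kcal/mol. 313 reactions counted for the class: a median correction of -4.0 kcal/mol, four in five between -4.5 kcal/mol and -3.2 kcal/mol; here it lies over that range. Taking 4.0 kcal/mol off the electronic barrier of each of these reactions gave the one in free energy to within 0.8 kcal/mol in at least four cases in five: the margin to keep. Here: 24.4 kcal/mol with the median correction, 25.4 kcal/mol by the calculation: 1.0 kcal/mol apart, outside the margin.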